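Two new bonds have to be made in `C[c:9]1[n:4][cH:11][cH:7][n:6][n:1]1.CN(C)[CH:5]=[CH2:2]>>CN(C)[C@H:5]1[C@:9]2(C)[N:4]=[CH:11][C@@H:7]([N:6]=[N:1]2)[CH2:2]1`: C9-C5 and C7-C2. Nothing has to be broken outright, and the remaining changes in this step are changes of bond order. The ring partner `C[c:9]1[n:4][cH:11][cH:7][n:6][n:1]1` is a six-membered ring of three nitrogen and three carbon atoms. Reading around it from C9 gives N4, C11, C7, N6 and N1, and N1 is bonded back to C9. C9 carries the methyl group, while C11 and C7 each carry one hydrogen. C9 and C7 therefore stand opposite each other in the ring, with N4 and C11 on one side and N1 and N6 on the other. The second partner `[CH2:2]=[CH:5]N(C)C` has two carbons joined by a double bond: C5 carries the dimethylamino group, and C2 is a methylene end. C5 joins C9 and C2 joins C7, so this two-carbon unit spans the ring from one opposite position to the other. The product `CN(C)[C@@H:5]1[CH2:2][C@H:7]2[CH:11]=[N:4][C@:9]1(C)[N:1]=[N:6]2` is a bridged bicycle with C9 and C7 as its bridgeheads. Three two-atom bridges link them: N4 and C11, N1 and N6, and C5 and C2. Any two of these bridges, along with the bridgeheads, enclose a six-membered ring. C9 now has four single bonds, to the methyl carbon, N4, N1 and C5. C7 also has four single bonds, to hydrogen, C11, N6 and C2. The dimethylamino group stands on the bridge carbon bonded to C9, next to the methyl-bearing bridgehead, and the methylene carbon C2 is bonded to C7. Each number in a solvent rests on single points at the gas-phase geometries, in electronic energy at B3LYP-D3(BJ)/def2-SVP, and is set against the gas phase; the barrier is counted from the complex of the two partners; up to 0.5 kcal/mol counts as about the same. For this step the calculation finds a barrier of 22.2 kcal/mol in the gas phase. Acetonitrile lowers the barrier by 4.6 kcal/mol in the conductor-like model and lowers it by 4.4 kcal/mol in SMD. Toluene lowers the barrier by 2.3 kcal/mol in the conductor-like model and lowers it by 1.5 kcal/mol in SMD. In the conductor-like model the barrier comes out 2.3 kcal/mol lower in acetonitrile than in toluene. The charges are IAO charges. The labelled atoms are C9, N4, C11, C7, N6 and N1 of the ring and C5 and C2 of the two-carbon unit, and at them C9-C5 and C7-C2 form, C5-C2, C9-N1, C9-N4, N6-C7 and C11-C7 drop to single bonds, and N1-N6 and N4-C11 rise to double bonds. Signs aside, the labelled atoms bear 0.12 e less charge at the transition state than at the reactant end of the path. Take 100 steps computed alike whose labelled atoms bear over 0.10 e less charge, signs aside, at the transition state: acetonitrile in the conductor-like model lowers the barrier in 31 of them, leaves it about the same in 36 and raises it in 33; this step is among the 31 with the lower barrier; in SMD acetonitrile lowers this step's barrier.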